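Reading the drawing first, bromo member: `O=c1o[cH:5][c:8](-c2ccccc2)[cH:7][cH:2]1.Br[C:3]#[CH:9]>>O=C1O[C@@H:5]2[C:8](c3ccccc3)=[CH:7][C@H:2]1[C:3](Br)=[CH:9]2`. The ring partner `O=c1[cH:2][cH:7][c:8](-c2ccccc2)[cH:5]o1` is the same in both members. C5 is attached to the ring oxygen, C2 sits next to the lactone carbonyl, and the phenyl group stands on C8, between C5 and C7. The alkyne is `[CH:9]#[C:3]Br` in the bromo member and `[CH:3]#[CH:9]` in the hydrogen member. Bonds C2-C3 and C5-C9 form, C3-C9 drops from a triple to a double bond, C2-C7 and C5-C8 drop to single bonds, and C7-C8 rises to a double bond. The one change is the group on C3, an atom that gains a bond. C9 carries a hydrogen in both members.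

The forecaster reasoned that plain acetylene would be a poor dienophile. It mistook C5 for the nucleophilic end of the ring and C2 for the electron-poor end, though the ring oxygen and the carbonyl make C2 the nucleophilic end and C5 the electron-poor one. The forecaster expected bromine to lower the empty orbital of the alkyne and to polarize it toward C9, the end that would meet C5. The forecaster concluded that the bromo member would have the lower barrier. It guessed a definite size for the gap as well.

Unless something else is named, an energy here is an electronic energy at ωB97M-V/def2-TZVP on geometries from B3LYP-D3(BJ)/def2-SVP in the gas phase, and a barrier is counted from the separated molecules. The blind forecast that the bromo member would have the lower barrier does not hold: the barrier in electronic energy above the separated molecules at ωB97M-V/def2-TZVP//B3LYP-D3(BJ)/def2-SVP in the gas phase for the hydrogen member, 21.4 kcal/mol, is lower than that for the bromo member, 22.7 kcal/mol. For the size of the gap, the blind forecast of 2.0 kcal/mol for the gap by which the bromo member would lie below the other, both barriers taken in electronic energy above the separated molecules at ωB97M-V/def2-TZVP//B3LYP-D3(BJ)/def2-SVP in the gas phase, came out 3.3 kcal/mol too large. Member against member, the barrier in electronic energy above the separated molecules at ωB97M-V/def2-TZVP//B3LYP-D3(BJ)/def2-SVP in the gas phase of the bromo member lies 1.3 kcal/mol above that of the hydrogen member.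

Now the saddle points, one member beside the other. By bond order is meant the Wiberg bond order in the IAO basis, by charge the IAO charge, at B3LYP-D3(BJ)/def2-SVP. The transition state is early in both members. The bond to ask about next is C2-C3, at the atom that carries the change, and then C5-C9, at the other end of the alkyne. The two members are about the same in the mean share of their change in bond order that the two forming bonds have made, the charge on C2, the charge on C5 and the charge on C3, all at the transition state. C9 gets its own line: the hydrogen member has -0.20 e on C9 at the transition state of the hydrogen member, and the bromo member has -0.22 e on C9 at the transition state of the bromo member.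

How evenly do the two forming bonds move? The synchronicity at the transition state of the bromo member, 0.82, is smaller than that at the transition state of the hydrogen member, 0.89.

The step ends at `O=C1O[C@@H]2C=C[C@H]1C=C2c1ccccc1` for the hydrogen member and `O=C1O[C@H]2C=C(Br)[C@@H]1C=C2c1ccccc1` for the bromo member, a bridged lactone in each. The reaction energy in electronic energy between the separate, relaxed molecules of the two sides at ωB97M-V/def2-TZVP//B3LYP-D3(BJ)/def2-SVP in the gas phase for the bromo member, -47.0 kcal/mol, is lower than that for the hydrogen member, -41.7 kcal/mol. For comparison, the barrier in electronic energy above the separated molecules at B3LYP-D3(BJ)/def2-SVP in the gas phase for the hydrogen member, 17.6 kcal/mol, and that for the bromo member, 17.9 kcal/mol, are about the same.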